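Notes to self on this step. The forecaster could see the structures, the bonds that change and what was being asked; it could see no number of the calculation. So start where it started, with the drawing.

The step as drawn is `[CH2:7]=[S+:9][O-:5].C[C:1]#[C:3]c1cccc(C#N)c1>>C[C:1]1=[C:3](c2cccc(C#N)c2)[CH2:7][S:9][O:5]1`. As drawn, from left to right, this step is a 1,3-dipolar cycloaddition of a sulfine (a thiocarbonyl oxide) to an alkyne. Partner A is `[CH2:7]=[S+:9][O-:5]`, which bears O5, C7 and S9, and partner B is `C[C:1]#[C:3]c1cccc(C#N)c1`, which bears C1 and C3.

Reading the drawing: in partner A, S9 sits between C7 and O5, with a formal plus on sulfur and a formal minus on oxygen. In partner B, C1 carries a methyl group and C3 carries an aryl ring with a cyano group on it. C7 joins C3 and O5 joins C1, so a five-membered ring closes, and S9 stays in that ring between C7 and O5. C7-S9 is drawn double on the left and single on the right. C3-C1 is drawn triple on the left and double on the right.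

Now the forecaster's line of thought. The forecaster judged the carbon end of partner A to be the soft, nucleophilic end and the oxygen end to be the harder one. The forecaster reasoned that density arriving at C3 could spread into the aryl ring and on to the cyano group, but it was mistaken about the cyano group, which is meta to the alkyne and so cannot take up that density by conjugation. It reasoned that the methyl group on C1 could tolerate the partial positive charge there. From this it expected C7-C3 to be the shorter forming contact at the saddle point, and it expected O5-C1 to stay clearly longer. The forecaster judged partner A to be no especially activated partner and the alkyne to be internal, and it reasoned its way to a barrier figure from those two points. The forecaster reasoned that the step was strongly downhill and that this pushed the saddle point early.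

Over to the calculation. The saddle point carries a single imaginary frequency of 452i cm-1, and the path runs in one stage. The reacting atoms form a ring of five atoms there.

Start with the carbon-carbon contact, where the optimised structure has a C7-C3 distance of 2.22 Å at the transition state. The forecast of 2.20 Å for C7-C3 is 0.02 Å shorter than the calculated value and counts as a hit. On the oxygen side, the computed geometry has an O5-C1 distance of 2.14 Å. The forecast of 2.60 Å for O5-C1 is 0.46 Å longer than the calculated value. For scale, the end of the path has a C7-C3 distance of 1.52 Å at the product end of the path and an O5-C1 distance of 1.36 Å.

How far have the bonds come? The charges are IAO charges and the bond orders are of Wiberg's kind, in the IAO basis, at B3LYP-D3(BJ)/def2-SVP. The bond order of C7-C3 at the transition state, 0.33, and that of O5-C1, 0.30, are about the same. Among the bonds the partners bring along, the saddle point has a bond order of 1.40 for C7-S9 at the transition state, a bond order of 2.37 for C3-C1 and a bond order of 1.15 for S9-O5. C7-C3 has covered 33% of the way to its product bond order, and O5-C1 has covered 27% of the way to its product bond order. On average the two forming bonds stand at 30% of their change in bond order. The blind forecast that the transition state would be early holds: this is an early transition state. C7-C3 makes up 63% of the stretching of the two forming bonds in the imaginary mode, and O5-C1 makes up 37% of the stretching of the two forming bonds in the imaginary mode.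

Next, the frontier orbitals of the separate partners. Partner A brings the HOMO of partner A at -7.3 eV at B3LYP-D3(BJ)/def2-SVP and the LUMO of partner A at -2.3 eV at B3LYP-D3(BJ)/def2-SVP. Partner B brings the HOMO of partner B at -6.8 eV at B3LYP-D3(BJ)/def2-SVP and the LUMO of partner B at -1.7 eV at B3LYP-D3(BJ)/def2-SVP. The gap from the HOMO of partner A to the LUMO of partner B at B3LYP-D3(BJ)/def2-SVP, 5.5 eV, is larger than the gap from the HOMO of partner B to the LUMO of partner A at B3LYP-D3(BJ)/def2-SVP, 4.5 eV.

Now the energies. Energies are given in electronic energy at ωB97M-V/def2-TZVP//B3LYP-D3(BJ)/def2-SVP in the gas phase, unless something else is named, and a barrier is counted from the separated molecules. For the step as a whole, the calculation has a -51.3 kcal/mol reaction energy in electronic energy between the separate, relaxed molecules of the two sides at ωB97M-V/def2-TZVP//B3LYP-D3(BJ)/def2-SVP in the gas phase. Distortion and interaction next: the 12.5 kcal/mol of electronic energy to distort partner A, the 12.1 kcal/mol of electronic energy to distort partner B and the electronic interaction energy of -11.7 kcal/mol between them add up to the barrier of 12.9 kcal/mol in electronic energy above the separated molecules at B3LYP-D3(BJ)/def2-SVP in the gas phase.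

Then the continuum media, toluene and acetonitrile in turn. Going from the gas phase to the SMD (solvation model based on density) continuum model of toluene at B3LYP-D3(BJ)/def2-SVP, in electronic energy, raises the barrier, counted from the separated molecules, by 1.3 kcal/mol. Going from the gas phase to the SMD (solvation model based on density) continuum model of acetonitrile at B3LYP-D3(BJ)/def2-SVP, in electronic energy, raises the barrier, counted from the separated molecules, by 2.3 kcal/mol.

Last item, the height of the barrier across the methods. On the geometries optimised at B3LYP-D3(BJ)/def2-SVP, the saddle point's and those of the minima on both sides, the barrier in electronic energy above the separated molecules in the gas phase comes to 12.9 kcal/mol at B3LYP-D3(BJ)/def2-SVP, 12.7 kcal/mol at B3LYP-D3(BJ)/6-31G(d), 23.2 kcal/mol at M06-2X/def2-TZVP, 12.3 kcal/mol at PBE0-D3(BJ)/def2-SVP and 22.6 kcal/mol at ωB97M-V/def2-TZVP. The blind forecast of 19.0 kcal/mol for the barrier in electronic energy above the separated molecules at ωB97M-V/def2-TZVP//B3LYP-D3(BJ)/def2-SVP in the gas phase lies 3.6 kcal/mol under the calculated value.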